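`Fc1cccc(F)c1-c1nc2sccn2c1[CH:6]=[O:1].[MnH:5]<-1<-2(<-[NH:7](CC[P:8]1(C(C)C)C(C)C)CC[P:4]2(C(C)C)C(C)C)(<-[C-]#[O+])<-[C-]#[O+]`

I begin with the organic partner, an aldehyde. Its carbon C6 carries O1 and is bound to a fused imidazothiazole. The neighbouring ring carbon bears a difluorophenyl group, with a fluorine on each side of the link. Facing it I have a manganese hydride complex. Here is the step, aldehyde and manganese hydride complex: `Fc1cccc(F)c1-c1nc2sccn2c1[CH:6]=[O:1].[MnH:5]<-1<-2(<-[NH:7](CC[P:8]1(C(C)C)C(C)C)CC[P:4]2(C(C)C)C(C)C)(<-[C-]#[O+])<-[C-]#[O+]>>[Mn+:5]<-1<-2(<-[P:8](CC[NH:7]1CC[P:4]2(C(C)C)C(C)C)(C(C)C)C(C)C)(<-[C-]#[O+])<-[C-]#[O+].Fc1cccc(F)c1-c1nc2sccn2c1[CH2:6][O-:1]`.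

The step is the shift of a hydride from a pincer complex of manganese to a carbonyl group, as far as the ion pair.

I read the moving atoms first. As drawn, C6-H5 forms while Mn5-H5 breaks.

Behind the structures and energies stands a neural network potential, OrbMol v2.

Now the metal. In the starting complex Mn5 bears two carbon monoxide ligands and an amine pincer with two diisopropylphosphino arms. N7, P4 and P8 are the pincer atoms on Mn5, H5 sits on the metal beside them, and N7 carries the amine hydrogen H7. At the start the two molecules lie together as a single complex.

The drawing gives me the bonds, and it leaves some things open. Once H5 reaches C6, does it let go of Mn5 entirely? Does H7 stay where it is, and does it find O1? Which spin state do the points carry? Which lengths can I use at the ends of the step?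

Though it is not drawn, at the end H5 is still held by Mn5 as well. H7 stays on N7, and at the end it holds O1 in an ion pair, and its own move was not followed. All three points were treated with paired spins, as a singlet. No bond lengths are given for the start and the end, as too few were checked.

Now I turn to the shape, taking the travelling hydrogen first. At the top of the barrier C6-H5 stands at 1.62 Å, and Mn5-H5 is 1.73 Å at the top of the barrier. Then I look at the amine side. O1···H7 is 1.72 Å at the top of the barrier, and at the top of the barrier N7-H7 stands at 1.03 Å. O1-C6 is 1.26 Å at the top of the barrier. The pincer atoms on the metal come last. At the top of the barrier Mn5-N7 is 2.16 Å. Mn5-P8 is 2.29 Å at the top of the barrier, and at the top of the barrier Mn5-P4 comes to 2.29 Å.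

Energies are next on my list. OrbMol v2 imitates ωB97M-V/def2-TZVPD; a small network trained at this level on similar steps corrected its electronic energies. Electronic energies hold no zero-point energy, while a hydrogen moves in this step. Barriers are counted from the starting form, in gas-phase electronic energy. The step passes through a saddle point 7.2 kcal/mol above the start. The barrier counts from a single arrangement and conformer of the partners, and a lower one may exist. Counted from the start, the final form is 1.2 kcal/mol higher.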